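Which bond forms in the step `c1c(cc(C)cc1)C(c1c2c(ccc1OCC(N(C[CH:6]=[CH2:5])c1c(cc(c[c:3]1)S(=O)(=O)N)C)=O)cc(cc2)C#N)=O>>c1c(S(=O)(N)=O)cc(C)c2[c:3]1[C@H:6]([CH2:5])CN2C(COc1ccc2cc(ccc2c1C(c1cccc(c1)C)=O)C#N)=O`, and how high is its barrier? C3 carries the radical in the benzene ring of the reactant. The ring carbon next to C3 bears the amide nitrogen, and that nitrogen also bears the allyl group, whose internal alkene carbon is C6 and whose terminal methylene is C5. A methyl group stands on the other side of the nitrogen-bearing ring carbon, and a sulfonamide group stands meta to C3. The amide carbonyl is linked through a methylene and an ether oxygen to a naphthalene ring with cyano and aryl ketone groups. The bond that forms is C6-C3, and C5-C6 becomes single, which leaves the radical on C5 in the product. The change drawn is a closure of a five-membered ring by an aryl radical onto an allyl group.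

The forecaster reasoned that an aryl radical would be very reactive and that trading an alkene pi bond for a new carbon-carbon single bond would be strongly exothermic. The forecaster expected an early transition state with a low barrier and a long forming bond. The forecaster thought the tether of nitrogen and one methylene would hold the attacking orbital at a less than ideal angle to the alkene. That should push the barrier slightly above that of an unconstrained aryl addition and draw the forming bond in slightly.

How long are the two bonds at the saddle point? The reactant has C5-C6 of length 1.32 Å at the reactant end of the path, and the transition state shows C6-C3 at 2.33 Å at the transition state with C5-C6 measuring 1.34 Å in the transition state. The forecast of 2.30 Å for C6-C3 ended up 0.03 Å too short. The product has C6-C3 at 1.51 Å at the product end of the path and C5-C6 measuring 1.48 Å at the product end of the path.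

Now the energy: the scale is gas-phase electronic energy, from the starting minimum. A neural network potential named OrbMol v2 yielded energies and geometries. The step faces a 2.1 kcal/mol barrier. The blind guess of 6.0 kcal/mol for the barrier proved 3.9 kcal/mol too high. Last comes a reaction energy that comes to -36.5 kcal/mol between the minima at either end. The path began from a single initial conformer. The potential was trained to match ωB97M-V with def2-TZVPD.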